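`[H]/N=[C:2](\C)[C@@H:6](C)[C:7](N)=[O:8]`

Let us draw the ring on the board: four atoms, C2, C6, C7 and O8, and every bond that changes lies between two of them. Here is the whole reaction with its labels, `[H]/N=[C:2](\C)[C@@H:6](C)[C:7](N)=[O:8]>>[H]/N=[C:2](\C)[O:8]/[C:7](N)=[CH:6]\C`.

We read the reactant `[H]/N=[C:2](\C)[C@@H:6](C)[C:7](N)=[O:8]` as drawn. C6 is the carbon in the middle. It carries a methyl group and a hydrogen, and it is bonded on one side to C2, the imine carbon with its own methyl group, and on the other side to C7, the carbon of the amide group. O8 is the oxygen of that amide group, doubly bonded to C7.

Now the product `[H]/N=[C:2](\C)[O:8]/[C:7](N)=[CH:6]\C`. The imine carbon C2 hangs on O8. C6-C2 breaks. C2-O8 forms. C6-C7 rises to a double bond, and C7-O8 drops to a single bond. So the imine carbon, with its nitrogen and its methyl group, moves from the carbon end of the three-atom unit C6, C7, O8 to its oxygen end.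

What do we want to know? Where do the atoms stand, and what is the energy, near the start of the stretch in which the bonds change? Where in that stretch does the transition state lie? What do the two bonds at C2 look like close to the top? And how high is the barrier?

Two conventions go on the board. For the bonds, charges are IAO charges and bond orders are Wiberg bond orders in the IAO basis. For the energies, barriers are counted from the minimum at the reactant end of the path; unless something else is named they are given in electronic energy, in the gas phase, at B3LYP-D3(BJ)/def2-SVP.

We start at the reactant end and look at the two contacts of C2, the one to C6 and the one to O8. The calculation finds that at 1% of the stretch of the path in which the bonds change the electronic energy at B3LYP-D3(BJ)/def2-SVP in the gas phase is 27.2 kcal/mol above the minimum at the reactant end of the path, with C2-O8 at 2.22 Å (bond order 0.05), C6-C2 at 1.65 Å (0.90).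

Next we ask where the top is. Along the computed path, the transition state comes at 48% of the stretch of the path in which the bonds change. On its character, judged by how far the bond changes have come, the transition state is central.

Do the four bond changes come in separate phases? For this path, along the path the bonds change in one stage. For the forming bond by itself, C2-O8 reaches half of its change at 48% of the stretch of the path in which the bonds change. For the breaking bond by itself, C6-C2 reaches half of its change at 42% of that stretch.

Now we step just past the top and look again at C2, held between the carbon it is leaving and the oxygen it is going to. There, at 51% of the stretch of the path in which the bonds change the electronic energy at B3LYP-D3(BJ)/def2-SVP in the gas phase is 80.8 kcal/mol above the minimum at the reactant end of the path, with C2-O8 at 1.68 Å (bond order 0.59), C6-C2 at 2.17 Å (0.32).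

That leaves the height. From the path itself we take an 81.3 kcal/mol barrier in electronic energy above the minimum at the reactant end of the path at B3LYP-D3(BJ)/def2-SVP in the gas phase. Beside it we write the second value, a single-point energy on the same geometries, an 82.2 kcal/mol barrier in electronic energy above the minimum at the reactant end of the path at ωB97M-V/def2-TZVP//B3LYP-D3(BJ)/def2-SVP in the gas phase.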